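Start with the two adducts as drawn, `N#Cc1ccc([C@@H:2]2[CH2:3][C@H:5]3[CH:10]=[CH:11][C@@H:1]2[CH:9]=[CH:4]3)cc1` and `O=C([C@@H:2]1[CH2:3][C@H:5]2[CH:4]=[CH:9][C@@H:1]1[CH:11]=[CH:10]2)C(F)(F)F`. They share one bicyclic skeleton, and the group sits on C2, a carbon that loses a bond in this reaction. C2 is bonded to the bridgehead C1 and to C3, a methylene end that carries no group. In one member the group on C2 is a 4-cyanophenyl ring, with its cyano group across the ring from C2. In the other it is a trifluoroacetyl group, with its carbonyl carbon bonded directly to C2 and the trifluoromethyl group one atom further out. Nothing else differs between the two.

The 4-cyanophenyl case runs as `N#Cc1ccc([C@@H:2]2[CH2:3][C@H:5]3[CH:10]=[CH:11][C@@H:1]2[CH:9]=[CH:4]3)cc1>>N#Cc1ccc([CH:2]=[CH2:3])cc1.[cH:5]1[cH:10][cH:11][cH:1][cH:9][cH:4]1`. C1-C2 breaks and C5-C3 breaks, while C2-C3 rises to a double bond. C5, C10, C11, C1, C9 and C4 leave as benzene, and the group stays on the alkene.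

From the structures one would expect a group on C2 to matter to the extent that it stabilizes what develops at that atom and conjugates with the forming alkene. The forecaster judged the trifluoroacetyl group a very strong acceptor attached directly to C2. The forecaster thought the 4-cyanophenyl ring would also withdraw and conjugate, but that its pull on C2 would be diluted by the ring in between. The forecaster concluded that the trifluoroacetyl member should have the lower barrier and guessed a size for the gap.

Unless something else is named, an energy here is an electronic energy at ωB97M-V/def2-TZVP on geometries from B3LYP-D3(BJ)/def2-SVP in the gas phase and a barrier is counted from the reactant at its lowest located minimum. On the order of the two barriers, the blind forecast that the trifluoroacetyl member would have the lower barrier holds: the barrier in electronic energy above the reactant at its lowest located minimum at ωB97M-V/def2-TZVP//B3LYP-D3(BJ)/def2-SVP in the gas phase for the trifluoroacetyl member, 26.8 kcal/mol, is lower than that for the 4-cyanophenyl member, 31.3 kcal/mol. The blind forecast of 3.0 kcal/mol for the gap by which the trifluoroacetyl member would lie below the other, both barriers taken in electronic energy above the reactant at its lowest located minimum at ωB97M-V/def2-TZVP//B3LYP-D3(BJ)/def2-SVP in the gas phase, came out 1.5 kcal/mol too small, which counts as a hit. Stated directly for this pair, the barrier in electronic energy above the reactant at its lowest located minimum at ωB97M-V/def2-TZVP//B3LYP-D3(BJ)/def2-SVP in the gas phase of the 4-cyanophenyl member lies 4.5 kcal/mol above that of the trifluoroacetyl member.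

Now the transition states, one bond at a time. Charges are IAO charges and bond orders are Wiberg bond orders in the IAO basis, at B3LYP-D3(BJ)/def2-SVP. The bond to ask about is C1-C2, which ends on the carbon carrying the group, with C5-C3 as the other breaking bond. C1-C2 is further along than C5-C3 at the transition state of the 4-cyanophenyl member, and C1-C2 is further along than C5-C3 at the transition state of the trifluoroacetyl member. On how evenly the two bonds change, the synchronicity at the transition state of the 4-cyanophenyl member, 0.78, is larger than that at the transition state of the trifluoroacetyl member, 0.65. For the place on the path, the transition state is central in both members. The two members are about the same in the mean share of their change in bond order that the two breaking bonds have made and the charge on C5, all at the transition state.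

Next comes the carbon that carries the group, where the charge on C2 at the transition state of the trifluoroacetyl member, -0.21 e, is more negative than that at the transition state of the 4-cyanophenyl member, -0.14 e. Its neighbour C3 shows C3 with a charge of -0.25 e at the transition state of the 4-cyanophenyl member, beside C3 with a charge of -0.23 e at the transition state of the trifluoroacetyl member. The other neighbour shows C1 with a charge of -0.11 e at the transition state of the 4-cyanophenyl member, beside C1 with a charge of -0.09 e at the transition state of the trifluoroacetyl member.

At the end of the step, the reaction energy in electronic energy between the separate, relaxed molecules of the two sides at ωB97M-V/def2-TZVP//B3LYP-D3(BJ)/def2-SVP in the gas phase for the 4-cyanophenyl member, -2.6 kcal/mol, is lower than that for the trifluoroacetyl member, -0.7 kcal/mol. With the method that gave the structures, the barrier in electronic energy above the reactant at its lowest located minimum at B3LYP-D3(BJ)/def2-SVP in the gas phase for the 4-cyanophenyl member, 22.6 kcal/mol, is higher than that for the trifluoroacetyl member, 18.2 kcal/mol.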